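`C[C:7]1(C)[CH:3]=[CH:5][CH:9]=[CH:6][S:4]1>>C[C:7](C)=[CH:3]/[CH:5]=[CH:9]\[CH:6]=[S:4]`

`CC(=O)O[C:3]1=[CH:5][CH:9]=[CH:6][S:4][C:7]1(C)C>>CC(=O)O[C:3](/[CH:5]=[CH:9]\[CH:6]=[S:4])=[C:7](C)C`

One class holds both reactions shown: taken from left to right as drawn, either one is a six-electron ring opening of a 2H-thiopyran, in which the bond from sulfur to the saturated ring carbon breaks, to an open-chain thiocarbonyl compound with a cis middle double bond.

The hydrogen member and the acetoxy member share one ring on the left-hand side: six atoms, S4, C7, C3, C5, C9 and C6, closed by the single bond from S4 to C7, the ring carbon that carries two methyl groups. C3-C5 and C9-C6 are the two ring double bonds there. On the right-hand side of each reaction the ring is gone, and an open chain runs from C7 through C3, C5, C9 and C6 to S4. S4-C7 breaks. C3-C5 drops to a single bond. C9-C6 drops to a single bond as well. C7-C3 rises to a double bond, C5-C9 rises to a double bond, and S4-C6 rises to a double bond, which makes the sulfur end of the chain a thiocarbonyl group. The one group that is changed stands on C3: the hydrogen member has a hydrogen there, the acetoxy member an acetoxy group, joined to C3 through its oxygen. It sits on that carbon on both sides. C3 is itself an atom whose bonds change: on the left-hand side it has a double bond to C5 and a single bond to C7, on the right-hand side a double bond to C7 and a single bond to C5. It is also next to C7, one end of the bond that breaks.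

The structures of reactants and products were optimised once, at B3LYP-D3(BJ)/def2-SVP, and their harmonic frequencies come from that level too; right-hand side less left-hand side, taken between the reactant and the product, each at its lowest located minimum: that is either member's reaction energy; neither the level nor the medium changes: each number is a reaction energy at B3LYP-D3(BJ)/def2-SVP in the gas phase; reaction energies are ranked with their signs, the more negative being the lower, and not ranked at 1.0 kcal/mol or less apart; the conditions behind a free energy are an ideal gas at 1 atm for each molecule, and 298.15 K.

For the reaction energy in electronic energy the calculation returns 10.9 kcal/mol for the hydrogen member and 13.2 kcal/mol for the acetoxy member; the difference comes to 2.3 kcal/mol, and the lower value belongs to the hydrogen member.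

In free energy, 7.8 kcal/mol is computed as the reaction energy of the hydrogen member, 10.0 kcal/mol as that of the acetoxy member: a difference of 2.2 kcal/mol, and the hydrogen member lies lower.

Subtracting the hydrogen member's reaction energy from the acetoxy member's gives the energy of a formal exchange: the acetoxy member's reaction forwards, the hydrogen member's backwards.

The step from electronic energy to free energy changes the reaction energy of the hydrogen member by -3.1 kcal/mol and that of the acetoxy member by -3.2 kcal/mol; the difference was +2.3 kcal/mol and becomes +2.2 kcal/mol: a change of 0.1 kcal/mol.

The count for this class covers 222 pairs built from 205 reactions: by size, reaction energies shift by 2.8 kcal/mol in the median and differences change by 0.3 kcal/mol; eight in ten differences change by no more than 0.6 kcal/mol; a lower member can be named in electronic energy in 181 pairs: in free energy the same member is lower in 171, the other in none, and the call is too close in 10; this pair was itself counted for the class.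

Looking ahead to the next pair of this class, take the difference as it stands in electronic energy and use that value in free energy: eight pairs out of ten stay within 0.6 kcal/mol; the lower member stays the lower in 171 of 181 pairs that can be ranked; for a single reaction energy the median shift is 2.8 kcal/mol: at least twice a difference's 0.3 kcal/mol; what is measured is the change of the kind of energy, not the error of the harmonic treatment.

For this pair the rule is off by 0.1 kcal/mol, a miss within the 0.6 kcal/mol that covers eight pairs in ten; and the hydrogen member keeps the lower reaction energy from electronic energy to free energy.

How often such an estimate holds was counted on some computed cases of the class; for further cases it may hold less often.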